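`CC(C)[C:1]#[N+:6][O-:2].CCOC(=O)[C:7]#[CH:4]`

Notes for later, on this one step. The ring to keep in view has five atoms: C1, N6, O2, C4 and C7. Three of them come from one molecule and two from the other, and everything below is about how that ring closes. As drawn: `CC(C)[C:1]#[N+:6][O-:2].CCOC(=O)[C:7]#[CH:4]>>CCOC(=O)[c:7]1[c:1](C(C)C)[n:6][o:2][cH:4]1`. The step drawn here, read from left to right, is a 1,3-dipolar cycloaddition of a nitrile oxide to an alkyne.

Read the left side atom by atom. In `CC(C)[C:1]#[N+:6][O-:2]` the chain runs C1, N6, O2: C1 carries the isopropyl group and a triple bond to N6, N6 bears the formal plus charge, and O2 is the terminal oxygen with the formal minus charge. In `CCOC(=O)[C:7]#[CH:4]` C7 and C4 share the triple bond; C7 carries the ethyl ester group, and C4 is the end carbon with its hydrogen. The two ends of the chain, C1 and O2, each find a partner on the alkyne, so two bonds form: C1-C7 and O2-C4. On the right side, `CCOC(=O)[c:7]1[c:1](C(C)C)[n:6][o:2][cH:4]1`, the same atoms make a closed ring, with the ester group on C7, the isopropyl group on C1 and the hydrogen on C4. C7 stays bonded to C4, C1 to N6 and N6 to O2, so no bond breaks in this drawing. What I want from the path is its high point and the state of the two forming bonds there.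

For these notes, the setting, unless another is named: electronic energy, B3LYP-D3(BJ)/def2-SVP, the gas phase, with a barrier measured from the complex of the two partners. Also, by bond order is meant the Wiberg bond order in the IAO basis.

Now along the path from the reactant end. The two pairs to watch are C1 with C7 and O2 with C4. Once 2% of the stretch of the path in which the bonds change lies behind, the electronic energy at B3LYP-D3(BJ)/def2-SVP in the gas phase has come to 9.0 kcal/mol above the complex of the two partners; C1-C7 measures 2.61 Å (bond order 0.05), O2-C4 measures 2.44 Å (0.09).

Where does the transition state lie? The transition state lies at 28% of the stretch of the path in which the bonds change.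

How high is it? In the calculation this saddle point comes with a barrier of 14.2 kcal/mol in electronic energy above the complex of the two partners at B3LYP-D3(BJ)/def2-SVP in the gas phase. Right beside it I note a barrier of 16.2 kcal/mol in electronic energy above the complex of the two partners at ωB97M-V/def2-TZVP//B3LYP-D3(BJ)/def2-SVP in the gas phase.

How far have the two forming bonds changed at that point? At the transition state the two forming bonds stand, on average, at 20% of their change in bond order; under 40% counts as early and over 60% as late, so it is early; the per cent of the stretch measures something else, the place on the way. Along the path the bonds change in one stage.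

Now C1 with C7 and O2 with C4 once more, on the product side of the saddle point. Once 98% of the stretch of the path in which the bonds change lies behind, the electronic energy at B3LYP-D3(BJ)/def2-SVP in the gas phase has come to 63.3 kcal/mol below the complex of the two partners; C1-C7 measures 1.51 Å (bond order 1.14), O2-C4 measures 1.41 Å (1.11). From the point at 98% of that stretch the energy has 15.9 kcal/mol yet to fall to the minimum at the product end of the path. For the whole step, the calculation has a -79.2 kcal/mol reaction energy in electronic energy between the minima at the two ends of the path at B3LYP-D3(BJ)/def2-SVP in the gas phase.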